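Faced with `o1c(ccc1C)-c1cc(-c2[c:8](c(Br)c3c(cco3)c2OC)[O-:7])nc(=S)[nH]1.[CH3:1][Cl:6]>>Cc1ccc(-c2cc(-c3[c:8]([O:7][CH3:1])c(Br)c4c(cco4)c3OC)nc(=S)[nH]2)o1.[Cl-:6]`, the forecaster thought of O7 as a weak nucleophile for an anion. The drawing shows a substitution of halide by an aryloxide. As drawn, O7-C1 forms and C1-Cl6 breaks.

What has to be known about that oxygen before any estimate of the cost? The forecaster reasoned that its charge would spread into the benzofuran ring. It expected the neighbouring bromine to withdraw electron density inductively. It expected the adjacent pyrimidinethione ring to take up charge too. The two groups beside the oxygen should add only a little to the barrier.

And what has to be known about the driving force? The forecaster assumed that the delocalization of the aryloxide would be lost in the product. It judged that the reaction would be only modestly exothermic or close to thermoneutral. It concluded that a stabilized aryloxide should meet a harder climb than a small localized alkoxide would. It expected the free energy correction to change little.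

What would that mean for the bonds at the saddle point? The forecaster inferred a fairly late transition state from the small driving force and the weak nucleophile. The carbon-chlorine bond should be clearly stretched from its length in the reactant. The forming oxygen-carbon bond should stand well above its final length.

What can answer these points? Coordinates and energies rest on a neural network potential named OrbMol v2. The scale is gas-phase free energy (low modes after Grimme, at 298 K and 1 atm), from the complex of both partners, except where stated.

How high is the climb? The step costs a 25.8 kcal/mol barrier. The blind forecast of 23.0 kcal/mol for the barrier lies 2.8 kcal/mol under the calculated value. The path began from one initial conformer.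

What shape do the reacting atoms take? The calculation places O7-C1-Cl6 at 172° at the transition state.

How much of each bond is present there? GFN2-xTB yielded both the charges and the Wiberg bond orders. Computed values are a bond order of 0.46 for O7-C1 at the saddle point and a bond order of 0.40 for C1-Cl6. The ring carbon C8 carries O7, and the computed structure shows a bond order of 1.30 for C8-O7.

How long is the forming bond? The optimised structures have O7-C1 measuring 1.45 Å at the path's product end and O7-C1 at 1.90 Å at the saddle point. The guess of 1.90 Å for O7-C1 is exactly the calculated value.

And the breaking bond? In the calculation it has C1-Cl6 of length 1.80 Å at the start of the path and C1-Cl6 at 2.37 Å in the transition state. The guess of 2.20 Å for C1-Cl6 is 0.17 Å shorter than the calculated value. The potential approximates ωB97M-V with def2-TZVPD.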